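Let us put the two molecules on the board, `CC[N:9]=[N+:8]=[N-:4]` and `Fc1cccc([C:1]#[CH:6])c1`, and look at what sits where. In the azide the ethyl group stands on N9, N8 sits in the middle of the chain, and N4 closes the chain and carries no substituent at all. In the alkyne C1 bears the ring with its fluorine, while C6 bears a single hydrogen. Each molecule has two reacting ends, then, and we can join them in two ways.

One way is drawn as `CC[N:9]=[N+:8]=[N-:4].Fc1cccc([C:1]#[CH:6])c1>>CC[n:9]1[n:8][n:4][cH:6][c:1]1-c1cccc(F)c1`: N9-C1 forms and N4-C6 forms, and the ethyl group and the fluorine-bearing ring end up on neighbouring ring atoms in `CCn1nncc1-c1cccc(F)c1`. We call this the substituted carbon at substituted nitrogen path. The other way is `CC[N:9]=[N+:8]=[N-:4].Fc1cccc([C:1]#[CH:6])c1>>CC[n:9]1[n:8][n:4][c:1](-c2cccc(F)c2)[cH:6]1`: N9-C6 forms and N4-C1 forms, which gives `CCn1cc(-c2cccc(F)c2)nn1`, and this one goes by the name substituted carbon at terminal nitrogen path. On both paths the reacting atoms form a ring of five atoms at the transition state.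

What would one guess with only these drawings in hand? The forecaster reasoned that the fluorine would leave the alkyne mildly electron-poor. The forecaster reasoned that N9 would be the nucleophilic end of the azide and that N4 would be the electrophilic end. The forecaster argued that the stronger frontier interaction should run from the azide toward the alkyne, and that this would pair N9 with C6 and N4 with C1. The forecaster expected that forming N9-C1 would push the ethyl group against the aryl ring, and that the N9-C6 pairing would cost nothing of the kind. The forecaster thought that both effects would point the same way. The forecaster expected that the substituted carbon at terminal nitrogen path would have the lower barrier, and that the two barriers would lie close together.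

Unless something else is named, an energy here is an electronic energy at ωB97M-V/def2-TZVP on geometries from B3LYP-D3(BJ)/def2-SVP in the gas phase and a barrier is counted from the separated molecules. The blind forecast that the substituted carbon at terminal nitrogen path would have the lower barrier does not hold: the barrier in electronic energy above the separated molecules at ωB97M-V/def2-TZVP//B3LYP-D3(BJ)/def2-SVP in the gas phase on the substituted carbon at substituted nitrogen path, 18.0 kcal/mol, is lower than that on the substituted carbon at terminal nitrogen path, 19.8 kcal/mol. On the size of the gap, the blind forecast of 1.2 kcal/mol for the gap by which the substituted carbon at terminal nitrogen path would lie below the other, both barriers taken in electronic energy above the separated molecules at ωB97M-V/def2-TZVP//B3LYP-D3(BJ)/def2-SVP in the gas phase, came out 3.0 kcal/mol too large.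

Now we walk each path up to its saddle point. What do the two new bonds look like at the top? Bond orders are Wiberg bond orders in the IAO basis, at B3LYP-D3(BJ)/def2-SVP. We begin with N9 meeting C1: N9-C1 has made 20% of its change in bond order at the transition state of the substituted carbon at substituted nitrogen path, and N4-C6 has made 24% of its change in bond order. N4-C6 and N9-C1 are about equally far along at the transition state of the substituted carbon at substituted nitrogen path. Now N9 meets C6: N9-C6 has made 23% of its change in bond order at the transition state of the substituted carbon at terminal nitrogen path, and N4-C1 has made 20% of its change in bond order. N9-C6 and N4-C1 are about equally far along at the transition state of the substituted carbon at terminal nitrogen path. The transition state is early in both paths. Side by side, the two paths are about the same in the mean share of their change in bond order that the two forming bonds have made and the synchronicity, all at the transition state.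

Where does all this leave the fork we drew? In the calculation, the substituted carbon at substituted nitrogen path is favoured over the substituted carbon at terminal nitrogen path, of the paths computed, and the barrier in electronic energy above the separated molecules at ωB97M-V/def2-TZVP//B3LYP-D3(BJ)/def2-SVP in the gas phase of the substituted carbon at terminal nitrogen path lies 1.8 kcal/mol above that of the substituted carbon at substituted nitrogen path.

And the two products at the bottom of each path? For these two rings, the calculation has it that the reaction energy in electronic energy between the separate, relaxed molecules of the two sides at ωB97M-V/def2-TZVP//B3LYP-D3(BJ)/def2-SVP in the gas phase on the substituted carbon at terminal nitrogen path, -76.5 kcal/mol, is lower than that on the substituted carbon at substituted nitrogen path, -74.6 kcal/mol. We end on the barriers from the geometry optimisation itself: the barrier in electronic energy above the separated molecules at B3LYP-D3(BJ)/def2-SVP in the gas phase on the substituted carbon at substituted nitrogen path, 12.5 kcal/mol, is lower than that on the substituted carbon at terminal nitrogen path, 14.5 kcal/mol.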